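I start from the step as drawn: `COC(=O)[CH2:8][CH2:6][O:5][C:2](C(F)(F)F)=[O:1]>>COC(=O)[CH:8]=[CH2:6].FC(F)(F)[C:2](=[O:5])[OH:1]`. The first thing the forecaster pictured was a closed ring of six atoms, with the carbonyl oxygen O1 reaching back to pull H8 off C8. The six atoms would be H8, C8, C6, O5, C2 and O1. The forecaster thought C6-O5 would stretch and break during that same transfer. As drawn, from left to right, this step is an ester pyrolysis (syn elimination of an acid from a carboxylic or carbonic ester).

I read the drawing myself before going on. C8 carries the ester group and H8. C6 is a methylene end, joined to C8 on one side and to O5 on the other. O5 sits on C2, and C2 bears the trifluoromethyl group and O1. The bond list is short. H8-O1 forms. H8-C8 breaks. C6-O5 breaks. In the drawn products C8-C6 rises to a double bond, O5-C2 rises to a double bond, and C2-O1 drops to a single bond.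

Now the height of the climb. The forecaster reasoned that the trifluoromethyl group should stabilize negative charge on the carboxylate oxygens. It inferred that O5 would be a much better leaving oxygen. It thought O1 would be a weaker base but still adequate for the short transfer. The forecaster argued that the ester group on C8 should make H8 more acidic. It also assumed that conjugation in the alkene product would help. The forecaster concluded that the barrier should come out well below that of a plain acetate.

Next the geometry. The forecaster expected C6-O5 to be clearly stretched at the saddle point. It expected H8-O1 to be short there already. The forecaster judged that the transition state should sit in the middle of the path.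

I leave the forecast there and turn to the calculation. The path runs in one stage. I need the terms for the energies before I touch one. Barriers are counted from the minimum at the reactant end of the path; unless something else is named they are given in free energy (harmonic, 1 atm), in the gas phase, at ωB97M-V/def2-TZVP//B3LYP-D3(BJ)/def2-SVP. The balance of the whole step comes to an 8.5 kcal/mol reaction energy in free energy (harmonic, 1 atm) between the minima at the two ends of the path at ωB97M-V/def2-TZVP//B3LYP-D3(BJ)/def2-SVP in the gas phase. I commit to that and ask how high the pass is. The calculation arrives at a barrier in free energy (harmonic, 1 atm) above the minimum at the reactant end of the path at ωB97M-V/def2-TZVP//B3LYP-D3(BJ)/def2-SVP in the gas phase that comes to 40.2 kcal/mol. The blind forecast of 40.0 kcal/mol for the barrier in free energy (harmonic, 1 atm) above the minimum at the reactant end of the path at ωB97M-V/def2-TZVP//B3LYP-D3(BJ)/def2-SVP in the gas phase was 0.2 kcal/mol too low, which counts as a hit.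

Now the bonds, one at a time. I take the carbon-oxygen bond that opens. The reactant has C6-O5 measuring 1.44 Å at the reactant end of the path. Next comes C6-O5 measuring 1.92 Å at the transition state. The forecast of 2.05 Å for C6-O5 was 0.13 Å too long, which counts as a hit.

Then the hydrogen, and where it stands between its two partners. The optimised reactant has H8-C8 measuring 1.10 Å at the reactant end of the path. The saddle point stretches that to H8-C8 measuring 1.37 Å at the transition state. On the far side, the acid at the close of the path has H8-O1 measuring 0.97 Å at the product end of the path. Back at the saddle, I read H8-O1 measuring 1.25 Å at the transition state. The forecast of 1.30 Å for H8-O1 was 0.05 Å too long, which counts as a hit.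

What moves as the system crosses the pass? The saddle point has a single imaginary frequency of 1513i cm-1. H8-O1 makes up 49% of the stretching of the three forming and breaking bonds in the imaginary mode, and H8-C8 makes up 50% of the stretching of the three forming and breaking bonds in the imaginary mode. The carbon-oxygen bond is the third of the set: C6-O5 makes up 1% of the stretching of the three forming and breaking bonds in the imaginary mode.

Motion is one thing and electron sharing another, so I go to the bond orders. The bond orders are of Wiberg's kind, in the IAO basis and the charges are IAO charges, at B3LYP-D3(BJ)/def2-SVP. For the two bonds that break, the bond order of H8-C8 at the transition state, 0.41, and that of C6-O5, 0.42, are about the same. The new bond to hydrogen stands at a bond order of 0.41 for H8-O1 at the transition state. The heavy-atom frame of the ring has a bond order of 1.31 for C8-C6, a bond order of 1.49 for O5-C2 and a bond order of 1.43 for C2-O1.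

How far has each bond come? H8-C8 stands at 57% of its change in bond order, and C6-O5 stands at 54% of its change in bond order. H8-O1 stands at 50% of its change in bond order. H8-C8 and C6-O5 are about equally far along at the transition state. Now the other pair: at the transition state, C6-O5 and H8-O1 are about equally far along. On average the three forming and breaking bonds stand at 54% of their change in bond order at the transition state. On the place of the saddle along the path, the blind forecast that the transition state would be central holds: this is a central transition state.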